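On seeing the two structures, the forecaster thought first of the ends that would have to meet. The drawing is `C=CC[N:3]=[N+:4]=[N-:7].C[C:2](C=O)=[CH2:6]>>C=CC[N:3]1[N:4]=[N:7][CH2:6][C@:2]1(C)C=O`. The step drawn here, read from left to right, is a 1,3-dipolar cycloaddition of an azide to an alkene. Partner A is `C=CC[N:3]=[N+:4]=[N-:7]`, which bears N3, N4 and N7, and partner B is `[CH2:6]=[C:2](C)C=O`, which bears C2 and C6. In the drawing N3 and N7 stand at the two ends of the nitrogen chain, with N4 between them, and C2 and C6 are the carbons of the double bond. C2 carries a methyl group and the aldehyde group, and C6 is a methylene end. Two bonds form, N3-C2 and N7-C6, and a five-membered ring closes on the product side.

What can a reader with only this drawing say about the height of the barrier? The forecaster reasoned that the aldehyde group should help somewhat. It reasoned that the methyl group should stand in the way at C2, the carbon that has to receive N3. It also expected the two molecules to lose freedom of translation and rotation on joining. The forecaster inferred a figure for the barrier above the separated molecules from these points.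

And the lengths at the saddle point? The forecaster argued that N7-C6 should be the shorter of the two, with the methylene end open to attack and the natural site of a first bond. It reasoned that N3-C2 should stay long, at the carbon bearing the methyl and aldehyde groups. What of the transition state as a whole? The forecaster pictured both distances still some way from their final single-bond values and both partners as only partly distorted; it concluded that the transition state would be central.

Now each of these has to be tested, one question at a time. Is there one barrier to cross, or several? The path has a single stage, and the saddle point has a single imaginary frequency of 375i cm-1.

What must be fixed before any height can be stated? Unless something else is named, barriers are counted from the separated molecules and given in free energy (low modes after Grimme, 1 atm), in the gas phase, at ωB97M-V/def2-TZVP//B3LYP-D3(BJ)/def2-SVP. The calculation gives an 11.3 kcal/mol barrier in electronic energy above the separated molecules at B3LYP-D3(BJ)/def2-SVP in the gas phase. For the question asked here, the height is a 33.3 kcal/mol barrier in free energy (low modes after Grimme, 1 atm) above the separated molecules at ωB97M-V/def2-TZVP//B3LYP-D3(BJ)/def2-SVP in the gas phase. The blind forecast of 27.0 kcal/mol for the barrier in free energy (low modes after Grimme, 1 atm) above the separated molecules at ωB97M-V/def2-TZVP//B3LYP-D3(BJ)/def2-SVP in the gas phase proved 6.3 kcal/mol too low.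

And what waits at the far end of the step? The step closes with a reaction energy that comes to -10.4 kcal/mol in free energy (low modes after Grimme, 1 atm) between the separate, relaxed molecules of the two sides at ωB97M-V/def2-TZVP//B3LYP-D3(BJ)/def2-SVP in the gas phase.

What is paid at the saddle point, and by which molecule? The electronic distortion energy of partner A at B3LYP-D3(BJ)/def2-SVP in the gas phase, 24.1 kcal/mol, is larger than that of partner B, 7.7 kcal/mol. What comes back is an electronic interaction energy of -20.4 kcal/mol between the two distorted partners at the transition state at B3LYP-D3(BJ)/def2-SVP in the gas phase. Which pair of frontier orbitals stands nearer in energy? The gap from the HOMO of partner B to the LUMO of partner A at B3LYP-D3(BJ)/def2-SVP, 6.3 eV, is larger than the gap from the HOMO of partner A to the LUMO of partner B at B3LYP-D3(BJ)/def2-SVP, 5.4 eV.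

The next thing to pin down is the geometry of the two forming bonds. The optimised structure has an N3-C2 distance of 2.17 Å at the transition state. The forecast of 2.35 Å for N3-C2 proved 0.18 Å too long. The other forming bond shows an N7-C6 distance of 2.04 Å. The forecast of 2.05 Å for N7-C6 proved 0.01 Å too long, which counts as a hit. How much distance is left to cover? The product end of the path has an N3-C2 distance of 1.48 Å at the product end of the path and an N7-C6 distance of 1.48 Å.

A distance is still only a distance, and the sceptic wants to know how much bond exists at that point. Charges are IAO charges and bond orders are Wiberg bond orders in the IAO basis, at B3LYP-D3(BJ)/def2-SVP. The saddle point has N3-C2 with a bond order of 0.28 at the transition state and N7-C6 with a bond order of 0.44. Among the bonds the partners bring with them, it has N3-N4 with a bond order of 1.45, C2-C6 with a bond order of 1.44 and N4-N7 with a bond order of 2.03. Has charge crossed between the partners? The same structure has a net charge of -0.01 e on partner A at the transition state and a net charge of 0.01 e on partner B at the transition state.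

One question remains: how far along the path does this structure stand? N3-C2 has made 30% of its change in bond order at the transition state, and N7-C6 has made 44% of its change in bond order. The two forming bonds have made 37% of their change in bond order on average. The blind forecast that the transition state would be central does not hold: this is an early transition state.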